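How high is the barrier of this step, and what does "the barrier" mean when several numbers can be quoted for one saddle point?

Start with the drawing: `C[CH2:5][OH:4].FC(F)[C:6](C(F)(F)F)=[O:1]>>C[CH:5]=[O:4].FC(F)[C@@H:6](C(F)(F)F)[OH:1]`. On the alcohol, C5 carries a methyl group, H5 and the oxygen O4, and O4 carries H4. On the other molecule, C6 is double-bonded to O1 and carries a trifluoromethyl group and a difluoromethyl group. On the product side, the former H5 stands on C6 and the former H4 stands on O1. So H5-C5 and O4-H4 break, H5-C6 and H4-O1 form, C5-O4 rises to a double bond and C6-O1 drops to a single bond.

As drawn, from left to right, this step is an uncatalysed transfer of two hydrogens from an alcohol to a carbonyl group.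

Before any calculation, what would the structures suggest? The forecaster reasoned that the two fluorinated groups would make C6 strongly electrophilic and hydride delivery easier than for an ordinary ketone. It reasoned that a real cost would remain because two hydrogens would have to move at once in one cyclic arrangement. The forecaster judged that oxidising the alcohol would cost energy and that reducing the fluorinated ketone would repay it by a clear margin, so the step should be moderately exothermic.

Energies need a convention first: unless the sentence names something else, read every energy as electronic energy at ωB97M-V/def2-TZVP on geometries from B3LYP-D3(BJ)/def2-SVP in the gas phase and every barrier as measured from the separated molecules. For the saddle point, the calculation finds a 19.5 kcal/mol barrier above the separated molecules, in electronic energy at ωB97M-V/def2-TZVP//B3LYP-D3(BJ)/def2-SVP in the gas phase. The blind forecast of 32.0 kcal/mol for the barrier in electronic energy above the separated molecules at ωB97M-V/def2-TZVP//B3LYP-D3(BJ)/def2-SVP in the gas phase turned out 12.5 kcal/mol too high.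

That is only the first of the kinds of energy. Next comes a 16.8 kcal/mol barrier above the separated molecules, in electronic energy with zero-point energy at ωB97M-V/def2-TZVP//B3LYP-D3(BJ)/def2-SVP in the gas phase. Enthalpy brings a 16.0 kcal/mol barrier above the separated molecules, in enthalpy at ωB97M-V/def2-TZVP//B3LYP-D3(BJ)/def2-SVP in the gas phase.

The free energy of activation is the free-energy difference between the transition state and the starting molecules, with enthalpy and temperature times entropy taken at each end. The harmonic treatment shows a 29.5 kcal/mol barrier above the separated molecules, in free energy (harmonic, 1 atm) at ωB97M-V/def2-TZVP//B3LYP-D3(BJ)/def2-SVP in the gas phase. The low modes after Grimme bring a 29.9 kcal/mol barrier above the separated molecules, in free energy (low modes after Grimme, 1 atm) at ωB97M-V/def2-TZVP//B3LYP-D3(BJ)/def2-SVP in the gas phase. The standard state comes next, with a 27.6 kcal/mol barrier above the separated molecules, in free energy (harmonic, 1 M) at ωB97M-V/def2-TZVP//B3LYP-D3(BJ)/def2-SVP in the gas phase beside a 28.1 kcal/mol barrier above the separated molecules, in free energy (low modes after Grimme, 1 M) at ωB97M-V/def2-TZVP//B3LYP-D3(BJ)/def2-SVP in the gas phase.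

Now, where does the count begin? Every barrier so far starts from the separated molecules. The two partners can also sit together as a complex, a starting point of its own, and from there the climb comes out as a 23.1 kcal/mol barrier above the complex of the two partners, in electronic energy at ωB97M-V/def2-TZVP//B3LYP-D3(BJ)/def2-SVP in the gas phase. The same zero carries a 21.6 kcal/mol barrier above the complex of the two partners, in free energy (harmonic, 1 M) at ωB97M-V/def2-TZVP//B3LYP-D3(BJ)/def2-SVP in the gas phase. Counted from the complex of the two partners the barrier in electronic energy at B3LYP-D3(BJ)/def2-SVP in the gas phase is 7.8 kcal/mol higher than counted from the separated molecules. The depth of the complex is no sharp number here: in a double-zeta basis close partners borrow each other's basis functions, and that lowers both the complex and the transition state by a few kcal/mol against the separated molecules.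

Finally, where does the step lead? The blind forecast of -12.0 kcal/mol for the reaction energy in electronic energy between the separate, relaxed molecules of the two sides at ωB97M-V/def2-TZVP//B3LYP-D3(BJ)/def2-SVP in the gas phase turned out 1.1 kcal/mol too high, which counts as a hit. The step brings a reaction energy of -13.1 kcal/mol between the separate, relaxed molecules of the two sides, in electronic energy at ωB97M-V/def2-TZVP//B3LYP-D3(BJ)/def2-SVP in the gas phase. The path shows a reaction energy of -18.9 kcal/mol between the minima at the two ends of the path, in electronic energy at ωB97M-V/def2-TZVP//B3LYP-D3(BJ)/def2-SVP in the gas phase. The same path shows a reaction energy of -18.7 kcal/mol between the minima at the two ends of the path, in electronic energy at B3LYP-D3(BJ)/def2-SVP in the gas phase.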